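I start with the drawing of the ethoxy member: `N#Cc1cccc([C:6]#[N+:3][O-:2])c1.CCO[C:5]#[CH:8]>>CCO[c:5]1[o:2][n:3][c:6](-c2cccc(C#N)c2)[cH:8]1`. On one side stands `N#Cc1cccc([C:6]#[N+:3][O-:2])c1`. C6 carries the aryl ring, and the cyano group sits on that ring, further off. C6 is bonded to N3, and N3 to O2. On the other side stands `CCO[C:5]#[CH:8]`. C5 carries the ethoxy group through its oxygen. C8 carries a hydrogen. C5 and C8 are joined by a triple bond. Two bonds form: C6-C8 and O2-C5. The ring that closes has five atoms: O2, N3, C6, C8 and C5.

The partner in the methyl member is `C[C:5]#[CH:8]`. Its C5 carries a methyl group. Nothing else changes. So the varied group stands directly on C5, an atom that gains a bond.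

I write down what is open. What does the swap do to the barrier? What happens at C5 and at its neighbour C8? How evenly do the two new bonds grow? I take these in turn.

I need energies now, and I fix what they mean. Unless something else is named, an energy here is an electronic energy at ωB97M-V/def2-TZVP on geometries from B3LYP-D3(BJ)/def2-SVP in the gas phase and a barrier is counted from the separated molecules. Now the swap itself. From the methyl member to the ethoxy member the barrier in electronic energy above the separated molecules at ωB97M-V/def2-TZVP//B3LYP-D3(BJ)/def2-SVP in the gas phase goes down by 1.3 kcal/mol, from 14.3 kcal/mol to 13.0 kcal/mol. I put a second pair of barriers beside that one. The barrier in electronic energy above the separated molecules at B3LYP-D3(BJ)/def2-SVP in the gas phase for the ethoxy member, 6.7 kcal/mol, is lower than that for the methyl member, 10.0 kcal/mol.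

Now I go to the transition states. By bond order is meant the Wiberg bond order in the IAO basis, by charge the IAO charge, at B3LYP-D3(BJ)/def2-SVP. I ask where on the path they stand. The transition state is early in both members. How far have O2-C5 and C6-C8 come, and what charge sits on C6? The two members are about the same in the mean share of their change in bond order that the two forming bonds have made and the charge on C6, all at the transition state. I note that and move on. How evenly do the two bonds change? The synchronicity at the transition state of the methyl member, 0.81, is larger than that at the transition state of the ethoxy member, 0.57. I glance at the end of the path, with the finished ring in place. The reaction energy in electronic energy between the separate, relaxed molecules of the two sides at ωB97M-V/def2-TZVP//B3LYP-D3(BJ)/def2-SVP in the gas phase for the ethoxy member, -96.2 kcal/mol, is lower than that for the methyl member, -87.3 kcal/mol.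

Back to the transition states, for the charges. I go to the atom with the varied group. The charge on C5 at the transition state of the ethoxy member, 0.20 e, is more positive than that at the transition state of the methyl member, 0.03 e. Its neighbour C8 is the carbon that bonds to C6. The charge on C8 at the transition state of the ethoxy member, -0.34 e, is more negative than that at the transition state of the methyl member, -0.26 e. Then O2, the atom that bonds to C5. The charge on O2 at the transition state of the methyl member, -0.31 e, is more positive than that at the transition state of the ethoxy member, -0.38 e. Does the charge on O2 go along with the barrier in this pair? In this pair the lower barrier in electronic energy above the separated molecules at ωB97M-V/def2-TZVP//B3LYP-D3(BJ)/def2-SVP in the gas phase goes with the more negative charge on O2 at the transition state.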